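Start with the groups that sit on the reacting atoms in `CC(=O)[N-:3][N+:2](C)=[CH2:6].OC[C:7]#[CH:1]>>CC(=O)[N:3]1[N:2](C)[CH2:6][C:7](CO)=[CH:1]1`. The step drawn here, read from left to right, is a 1,3-dipolar cycloaddition of an azomethine imine to an alkyne.

The azomethine imine `[CH2:6]=[N+:2](C)[N-:3]C(C)=O` has its reacting part in a chain of three atoms: C6, N2 and N3. C6 is a methylene end, carrying two hydrogens, and it is double-bonded to N2. N2 carries a methyl group and the formal positive charge. N3 is joined to N2 by a single bond, carries the formal negative charge and bears an acetyl group, which puts a carbonyl carbon directly on that nitrogen. The alkyne `[CH:1]#[C:7]CO` is a small molecule with a terminal triple bond, C7-C1. C1 is the end carbon and carries one hydrogen. C7 is the inner carbon and bears a hydroxymethyl group, with the hydroxyl oxygen one carbon away from the triple bond.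

Two bonds form. The methylene end C6 bonds to the inner alkyne carbon, giving C6-C7. The acetyl-bearing N3 bonds to the end alkyne carbon, giving N3-C1. The methylene carbon thus pairs with the alkyne carbon that bears the hydroxymethyl group, and the nitrogen pairs with the alkyne carbon that bears hydrogen. In the same step C6-N2 drops to a single bond and C7-C1 drops to a double bond. The product `CC(=O)[N:3]1[CH:1]=[C:7](CO)[CH2:6][N:2]1C` is a neutral five-membered ring of N3, N2, C6, C7 and C1, with its one ring double bond between C7 and C1. The acetyl group stays on N3, the methyl group on N2 and the hydroxymethyl group on C7, and C1 keeps its hydrogen.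

B3LYP-D3(BJ)/def2-SVP, gas phase, for energies, geometries and harmonic frequencies alike; in this class two molecules meet at the saddle point, and both barriers count from the separated molecules. Vibrations keep half a quantum each even at absolute zero: the zero-point energy; its change on the way to the saddle point goes into the barrier. A correction of +1.0 kcal/mol leads from 7.0 kcal/mol in electronic energy to 8.0 kcal/mol with zero-point energy. 54 reactions of the class are counted: their median correction is +1.0 kcal/mol, and four of five run from +0.7 kcal/mol to +1.2 kcal/mol. Among these reactions a correction of +1.0 kcal/mol brought the electronic barrier to the one with zero-point energy, within a margin of 0.3 kcal/mol, in at least four cases in five. Here: 7.0 kcal/mol plus 1.0 kcal/mol makes 8.0 kcal/mol, against 8.0 kcal/mol computed: 0.0 kcal/mol apart, inside the margin.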